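Start with what the forecaster could see, and what it could not. It had the two drawn structures, the list of bonds that change, and the method; it had no number from the calculation. You have the same drawing in front of you now: `C/[CH:7]=[C:8](\C)[C:3](N)=[CH2:1]>>C[CH:7]1[CH2:1][C:3](N)=[C:8]1C`.

What can you read off it? The reactant `[CH2:1]=[C:3](N)/[C:8](C)=[CH:7]/C` is an open chain whose reacting carbons run C1, C3, C8, C7. C3 carries the amino group, C8 carries a methyl group, and C7 carries another methyl group. C1 is a methylene end. In the product `C[C:8]1=[C:3](N)[CH2:1][CH:7]1C` these four carbons make a ring of four atoms. C7-C1 forms as a new bond. C3-C1 drops to a single bond. C3-C8 rises to a double bond. C8-C7 drops to a single bond. Nothing breaks.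

How did the forecaster get from there to numbers? The forecaster reasoned that closing an open chain to a four-membered ring should cost energy, so that the product would be the high-energy side. It expected the barrier from the open side to be correspondingly high. The forecaster thought that the amino group on C3 and the methyl group on C8 would stabilise the new double bond of the product somewhat, and that this should take the barrier a little below that of the unsubstituted parent. The forecaster judged that the methyl group on C7 would add only a small cost to the rotation of the chain end. From the high-energy product the forecaster inferred that the transition state should look like the ring, and it therefore guessed a late transition state. For the same reason it expected C7-C1 to be fairly short already at that point.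

Now the calculation. Where does the new bond stand at the saddle point? The calculation gives C7-C1 measuring 2.17 Å at the transition state, and at the end of the closure it gives C7-C1 measuring 1.57 Å at the product end of the path. A word on terms: by bond order is meant the Wiberg bond order in the IAO basis, by charge the IAO charge, at B3LYP-D3(BJ)/def2-SVP. With that settled, the calculation gives a bond order of 0.58 for C7-C1 at the transition state, and C7-C1 stands at 58% of its change in bond order. Around the rest of the ring you find a bond order of 1.30 for C3-C1, a bond order of 1.45 for C3-C8 and a bond order of 1.32 for C8-C7. As for the course of the closure, the path runs in one stage.

How high is the climb? One convention before any energy: barriers are counted from the minimum at the reactant end of the path; unless something else is named they are given in electronic energy, in the gas phase, at ωB97M-V/def2-TZVP//B3LYP-D3(BJ)/def2-SVP. The calculation gives a barrier of 38.9 kcal/mol in electronic energy above the minimum at the reactant end of the path at ωB97M-V/def2-TZVP//B3LYP-D3(BJ)/def2-SVP in the gas phase. For the two ends of the path it gives a reaction energy of 2.2 kcal/mol in electronic energy between the minima at the two ends of the path at ωB97M-V/def2-TZVP//B3LYP-D3(BJ)/def2-SVP in the gas phase.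

Now take the guesses one at a time. On the climb, the blind forecast of 40.0 kcal/mol for the barrier in electronic energy above the minimum at the reactant end of the path at ωB97M-V/def2-TZVP//B3LYP-D3(BJ)/def2-SVP in the gas phase came out 1.1 kcal/mol too high, which counts as a hit. On the length of the new bond, the blind forecast of 2.15 Å for C7-C1 at the transition state came out 0.02 Å too short, which counts as a hit. On the look of the saddle point, the blind forecast that the transition state would be late does not hold: this is a central transition state.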